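Look at what sits on the reacting atoms in `COc1ccc([C:2]2=[CH:6][C:4](=O)[C@@H:8]2Cl)cc1>>COc1ccc(/[C:2]([CH:6]=[C:4]=O)=[CH:8]/Cl)cc1`. C2 carries a phenyl ring with a methoxy group at its para position. C6, its neighbour, carries one hydrogen. C4 is the carbonyl carbon and bears the ketone oxygen. C8 carries a chlorine and one hydrogen, and it is the one stereocentre of the reactant, drawn with a defined configuration. As drawn, from left to right, this step is an electrocyclic ring opening of a cyclobutenone to a vinylketene.

What do you have on the left? You have a four-membered ring, closed through C2, C6, C4 and C8 in that order, with a double bond between C2 and C6. The ketone carbon C4 stands between C6 and C8, and the chlorine-bearing C8 is joined to both C4 and C2.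

Which bond has to go? Set the two sides of the drawing next to each other and you find it: C4-C8 breaks. It is the one bond that breaks, none forms, and the four-membered ring is gone on the right. The phenyl ring and its methoxy group appear on no list of changing bonds.

And what is new in the open chain? C4-C6 rises to a double bond, so C4 now has two double bonds, one to C6 and one to its oxygen: that is the ketene end. C2-C8 rises to a double bond, and C8 now bears just the chlorine and its hydrogen, with the chlorine drawn trans to the phenyl ring. C6-C2 drops to a single bond, and C8 is a stereocentre no longer.

On geometries from B3LYP-D3(BJ)/def2-SVP throughout: electronic energies in the gas phase, with barriers from the reactant at its lowest located minimum. -2.0 kcal/mol: by so much this step's barrier moves from B3LYP-D3(BJ)/def2-SVP, 32.6 kcal/mol, to B3LYP-D3(BJ)/def2-TZVP, 30.6 kcal/mol. Its class, 578 steps computed alike, has a median of -1.3 kcal/mol for that change, with eight of ten from -2.1 kcal/mol to -0.7 kcal/mol: this step lies inside that span. A next step of this class computed alike: its barrier at B3LYP-D3(BJ)/def2-SVP plus the class's median, give or take 0.8 kcal/mol, is what to expect at B3LYP-D3(BJ)/def2-TZVP: it held in eight of ten or more of these steps. Tried on this step: 31.3 kcal/mol expected, 30.6 kcal/mol found at B3LYP-D3(BJ)/def2-TZVP: off by 0.7 kcal/mol, inside the allowance.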